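`c1coc([C@H:6]2[CH:3]=[CH:11][CH2:5][CH:9]=[CH:4]2)c1`

Which atoms of this furan-bearing ring give up hydrogen, and what stands on each side of the step?

Start with the groups at the reacting atoms. C6 carries H6 and a furan ring, joined through the furan carbon next to its oxygen. C5 is a methylene carbon: it carries H5 and one further hydrogen. C3 and C4 are the ring neighbours of C6, and C11 and C9 are the ring neighbours of C5. The whole step, as drawn, is `c1coc([C@H:6]2[CH:3]=[CH:11][CH2:5][CH:9]=[CH:4]2)c1>>c1coc(-[c:6]2[cH:3][cH:11][cH:5][cH:9][cH:4]2)c1.[H][H]`.

The step drawn here, read from left to right, is a loss of dihydrogen from a cyclohexa-1,4-diene to an arene.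

The left side holds one molecule, whose carbon ring has six members. C5 stands opposite C6 in that ring, and the two drawn ring double bonds are C3-C11 and C9-C4, each lying between a reacting carbon's neighbour and the next ring atom. The right side holds two molecules: dihydrogen, and a furan with a phenyl ring on the carbon next to its oxygen. The new bond is H6-H5, which joins the hydrogen from C6 to the hydrogen from C5. H6-C6 is gone, and C5-H5 is gone. C6-C3, C6-C4, C11-C5 and C5-C9, drawn single on the left, gain double-bond character in the phenyl ring.

A reaction energy is the difference between the separate, relaxed molecules of the two sides; both levels are run on one set of geometries, from B3LYP-D3(BJ)/def2-SVP; the comparison is of electronic energies in the gas phase. This step's reaction energy is -8.1 kcal/mol at B3LYP-D3(BJ)/def2-SVP and -9.3 kcal/mol at B3LYP-D3(BJ)/def2-TZVP; that is a shift of -1.2 kcal/mol. Among the 117 steps counted for this class, shifts run from -2.1 kcal/mol to -1.6 kcal/mol in eight cases of ten, with a median of -1.9 kcal/mol; this step is among those counted and lies over that span. With a further step of this class in hand, take 1.9 kcal/mol off its reaction energy at B3LYP-D3(BJ)/def2-SVP to estimate the one at B3LYP-D3(BJ)/def2-TZVP, allowing 0.3 kcal/mol, as far as that span reaches from the median; what the margin covers is the shift's spread among the counted steps, not the error of either level. For this step the rule yields -8.1 kcal/mol less 1.9 kcal/mol, that is -10.0 kcal/mol; at B3LYP-D3(BJ)/def2-TZVP the calculation gives -9.3 kcal/mol; the difference, 0.7 kcal/mol, is outside the margin.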